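In `Br[c:6]1o[cH:8][cH:9][cH:1]1.O=C1C=C(Br)C(=O)[CH:3]=[CH:4]1>>O=C1C=C(Br)C(=O)[C@H:3]2[C@:6]3(Br)O[C@@H:8]([CH:9]=[CH:1]3)[C@@H:4]12` two bonds have to be made, C6-C3 and C8-C4. The drawn double bonds shift as well: C3-C4 drops to a single bond, C6-C1 drops to a single bond, C9-C8 drops to a single bond, and C1-C9 rises to a double bond. C6 carries the bromine of the five-membered ring, and C8 is the other carbon bound to the ring oxygen, so in the product that oxygen bridges C6 and C8. C3 and C4 are the two hydrogen-bearing carbons of one double bond of the six-membered ring, each joined to a carbonyl carbon. The bromine of that ring stands on its other double bond, which stays as drawn.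

The step drawn here, read from left to right, is a Diels-Alder reaction.

Where do the structures come from? The saddle point and the minima on both sides were optimised at B3LYP-D3(BJ)/def2-SVP in gas phase. At the saddle point the reacting atoms form a ring of six atoms, and the shape is endo. Every other level in this account is a single point on those geometries.

How high is the barrier, and how far does that number differ from level to level? Unless the sentence names something else, read every energy as electronic energy at B3LYP-D3(BJ)/def2-SVP in the gas phase and every barrier as measured from the separated molecules. For the saddle point, the calculation starts from a barrier that comes to 10.9 kcal/mol in electronic energy above the separated molecules at B3LYP-D3(BJ)/def2-SVP in the gas phase.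

What do the other levels give, taken one functional after another and one basis set after another? The first single point brings a barrier that comes to 22.2 kcal/mol in electronic energy above the separated molecules at B3LYP/6-31G(d)//B3LYP-D3(BJ)/def2-SVP in the gas phase. The next in the series is a barrier that comes to 23.2 kcal/mol in electronic energy above the separated molecules at B3LYP/def2-SVP//B3LYP-D3(BJ)/def2-SVP in the gas phase. Then comes a barrier that comes to 14.7 kcal/mol in electronic energy above the separated molecules at B3LYP-D3(BJ)/def2-TZVP//B3LYP-D3(BJ)/def2-SVP in the gas phase. A further single point yields a barrier that comes to 12.6 kcal/mol in electronic energy above the separated molecules at ωB97X-D/def2-SVP//B3LYP-D3(BJ)/def2-SVP in the gas phase. The series closes with a barrier that comes to 13.6 kcal/mol in electronic energy above the separated molecules at ωB97M-V/def2-TZVP//B3LYP-D3(BJ)/def2-SVP in the gas phase.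

Which sign does the reaction energy take at each level? The starting entry is a reaction energy that comes to -8.3 kcal/mol in electronic energy between the separate, relaxed molecules of the two sides at B3LYP-D3(BJ)/def2-SVP in the gas phase. The first two single points give a reaction energy that comes to 1.4 kcal/mol in electronic energy between the separate, relaxed molecules of the two sides at B3LYP/6-31G(d)//B3LYP-D3(BJ)/def2-SVP in the gas phase and a reaction energy that comes to 3.2 kcal/mol in electronic energy between the separate, relaxed molecules of the two sides at B3LYP/def2-SVP//B3LYP-D3(BJ)/def2-SVP in the gas phase. The third brings a reaction energy that comes to -3.4 kcal/mol in electronic energy between the separate, relaxed molecules of the two sides at B3LYP-D3(BJ)/def2-TZVP//B3LYP-D3(BJ)/def2-SVP in the gas phase. The series ends with a reaction energy that comes to -14.3 kcal/mol in electronic energy between the separate, relaxed molecules of the two sides at ωB97X-D/def2-SVP//B3LYP-D3(BJ)/def2-SVP in the gas phase and a reaction energy that comes to -13.4 kcal/mol in electronic energy between the separate, relaxed molecules of the two sides at ωB97M-V/def2-TZVP//B3LYP-D3(BJ)/def2-SVP in the gas phase.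

How large is each shift of the barrier, level by level? Take the geometry's own level as the reference and keep the same order. For the first single point, from B3LYP-D3(BJ)/def2-SVP to B3LYP/6-31G(d)//B3LYP-D3(BJ)/def2-SVP the barrier, counted from the separated molecules, rises by 11.3 kcal/mol; both barriers are in electronic energy in the gas phase. For the second, from B3LYP-D3(BJ)/def2-SVP to B3LYP/def2-SVP//B3LYP-D3(BJ)/def2-SVP the barrier, counted from the separated molecules, rises by 12.3 kcal/mol; both barriers are in electronic energy in the gas phase. For the third, from B3LYP-D3(BJ)/def2-SVP to B3LYP-D3(BJ)/def2-TZVP//B3LYP-D3(BJ)/def2-SVP the barrier, counted from the separated molecules, rises by 3.8 kcal/mol; both barriers are in electronic energy in the gas phase. For the fourth, from B3LYP-D3(BJ)/def2-SVP to ωB97X-D/def2-SVP//B3LYP-D3(BJ)/def2-SVP the barrier, counted from the separated molecules, rises by 1.7 kcal/mol; both barriers are in electronic energy in the gas phase. For the fifth, from B3LYP-D3(BJ)/def2-SVP to ωB97M-V/def2-TZVP//B3LYP-D3(BJ)/def2-SVP the barrier, counted from the separated molecules, rises by 2.7 kcal/mol; both barriers are in electronic energy in the gas phase.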